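`C=C[C:4]#[N+:3][O-:1].COC[C:8]#[CH:2]>>C=C[c:4]1[n:3][o:1][cH:2][c:8]1COC`

`C=C[C:4]#[N+:3][O-:1].CO[C:8]#[CH:2]>>C=C[c:4]1[n:3][o:1][cH:2][c:8]1OC`

Each of the two reactions drawn here, read from left to right, is a 1,3-dipolar cycloaddition of a nitrile oxide to an alkyne.

The single change between the two structures is the group on C8 of the alkyne: the methoxymethyl member carries a methoxymethyl group there, in which a methylene carbon links C8 to the ether oxygen, and the methoxy member carries a methoxy group, in which that oxygen is bonded to C8 directly. The nitrile oxide is the same molecule in both members: a chain of C4, N3 and O1, with a triple bond between C4 and N3, a positive formal charge on N3, a negative formal charge on O1 and a vinyl group on C4. The alkyne has a triple bond between C8 and C2, and C2 is a terminal carbon bearing one hydrogen. In both members two bonds form, C4-C8 and O1-C2, and none breaks as drawn. The changed group therefore sits directly on C8, an atom that gains a bond. Each product is an isoxazole, a ring of five atoms running O1, N3, C4, C8, C2, in which the vinyl group remains on C4 and C2 keeps its hydrogen.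

Both members' barriers are counted from the separated molecules; gaps of 1.0 kcal/mol or less are left uncalled; the level B3LYP-D3(BJ)/def2-SVP and the gas phase hold for every barrier here; both kinds of energy are asked on one set of geometries, optimised at B3LYP-D3(BJ)/def2-SVP, with the harmonic frequencies from there; to get the zero-point-corrected energy, the harmonic vibrations' zero-point energy is added to the electronic energy.

The barriers in electronic energy are 9.0 kcal/mol for the methoxymethyl member and 11.3 kcal/mol for the methoxy member: the two lie 2.3 kcal/mol apart, and the methoxymethyl member has the lower barrier.

In the zero-point-corrected energy the barrier is 10.0 kcal/mol for the methoxymethyl member and 11.9 kcal/mol for the methoxy member; between the two lies a gap of 1.9 kcal/mol, the methoxymethyl member being the lower.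

The methoxymethyl member's barrier moves by +1.0 kcal/mol from electronic energy to the zero-point-corrected energy, the methoxy member's by +0.6 kcal/mol; taken as the methoxy member's barrier less the methoxymethyl member's, the gap is +2.3 kcal/mol in electronic energy and +1.9 kcal/mol in the zero-point-corrected energy, a move of 0.4 kcal/mol.

Across 101 counted pairs of 82 reactions in this class, a gap moves by 0.2 kcal/mol in the median where a barrier moves by 0.6 kcal/mol (sizes alone), and by 0.4 kcal/mol or less in eight pairs of ten; the order that is called in electronic energy, in 51 pairs, stands in the zero-point-corrected energy in 49, is turned round in none and is too close to call in 2; this pair is among those counted.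

Where a further pair of the class comes in, carry the gap over from electronic energy to the zero-point-corrected energy unchanged and allow 0.4 kcal/mol, which covers eight cases of ten; a barrier by itself moves by 0.6 kcal/mol in the median, at least twice as far as a gap (0.2 kcal/mol); these numbers are on the change of the kind of energy alone, not on how true the harmonic treatment is.

This pair's gap moves by 0.4 kcal/mol, within the 0.4 kcal/mol that eight of ten keep; and the order stands: the lower barrier is the methoxymethyl member's in electronic energy and in the zero-point-corrected energy.

How often such an estimate holds was counted on some computed cases of the class; for further cases it may hold less often.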